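Let us begin with what the drawing gives us. On the board we have `C[C:6]#[N+:4][CH2-:2]` and `C[C:5]#[C:3]c1ccccc1`. In the first molecule a methyl group sits on C6, a triple bond joins C6 to N4, and N4 carries the formal positive charge. Beside N4 stands C2, a methylene end with the formal negative charge. In the second molecule a triple bond joins C3 and C5; C3 carries the phenyl ring and C5 carries a methyl group. The two ends of the first molecule differ as well: C6 bears a methyl group, while C2 bears two hydrogens.

Two carbons have to meet two carbons, and we can pair them in two ways. Path 2 is drawn as `C[C:6]#[N+:4][CH2-:2].C[C:5]#[C:3]c1ccccc1>>C[C:6]1=[N:4][CH2:2][C:5](C)=[C:3]1c1ccccc1`: C6-C3 forms and C2-C5 forms. In its product, `C[C:6]1=[N:4][CH2:2][C:5](C)=[C:3]1c1ccccc1`, the phenyl-bearing C3 stands beside C6 and its methyl group, and the methyl-bearing C5 stands beside the methylene C2. Path 1 is drawn as `C[C:6]#[N+:4][CH2-:2].C[C:5]#[C:3]c1ccccc1>>C[C:6]1=[N:4][CH2:2][C:3](c2ccccc2)=[C:5]1C`: C6-C5 forms and C2-C3 forms. Its product, `C[C:6]1=[N:4][CH2:2][C:3](c2ccccc2)=[C:5]1C`, has the phenyl-bearing C3 beside the methylene C2 and the methyl-bearing C5 beside C6. Each product is a ring of five atoms with one nitrogen in it, and in each the former triple bond of the alkyne is now a double bond, as is the former C6-N4 triple bond.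

Which pairing has the lower barrier? The forecaster reasoned that C2 would be the most reactive end of the first molecule and that its new bond would be the more advanced one. The forecaster reasoned that the lagging carbon C3 would be benzylic and stabilised by the phenyl ring if C2 reached for C5. The lagging carbon C5 would have no such stabilisation if C2 reached for C3, and the phenyl ring would be wasted. The phenyl ring beside the methyl group on C6 would carry a cost on path 2, but the forecaster judged that the electronic side would outweigh it. The forecaster expected that path 2 would have the lower barrier.

Now the energies, and with them their convention: unless something else is named, barriers are counted from the separated molecules and given in electronic energy, in the gas phase, at ωB97M-V/def2-TZVP//B3LYP-D3(BJ)/def2-SVP. The blind forecast that path 2 would have the lower barrier does not hold: the barrier in electronic energy above the separated molecules at ωB97M-V/def2-TZVP//B3LYP-D3(BJ)/def2-SVP in the gas phase on path 1, 9.8 kcal/mol, and that on path 2, 9.5 kcal/mol, are about the same. We write the gap beside them: the barrier in electronic energy above the separated molecules at ωB97M-V/def2-TZVP//B3LYP-D3(BJ)/def2-SVP in the gas phase of path 2 and that of path 1 lie 0.3 kcal/mol apart, which counts as about the same. Path 2 and path 1 lie too close to name a winner.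

With the barriers on the board, we turn to the two saddle points and ask how each is built. A word on the quantities we use there: bond orders are Wiberg bond orders in the IAO basis and charges are IAO charges, at B3LYP-D3(BJ)/def2-SVP. The transition state is early in both paths. Take path 1 and its pair of new bonds, C6-C5 and C2-C3. C6-C5 has covered 21% of the way to its product bond order at the transition state of path 1, and C2-C3 has covered 17% of the way to its product bond order. At the transition state of path 1, C6-C5 and C2-C3 are about equally far along. Now path 2 and its pair, C6-C3 and C2-C5. C6-C3 has covered 15% of the way to its product bond order at the transition state of path 2, and C2-C5 has covered 21% of the way to its product bond order.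

How is the charge spread over the four reacting carbons? We compare the ends of the first molecule across the two paths. The charge on C6 at the transition state of path 1, 0.05 e, is more negative than that at the transition state of path 2, 0.08 e. At the methylene end, the charge on C2 at the transition state of path 1, -0.23 e, is more positive than that at the transition state of path 2, -0.28 e. On the alkyne carbons of path 1 we find C5 with a charge of -0.05 e at the transition state of path 1 and C3 with a charge of -0.10 e. On those of path 2 we find C5 with a charge of -0.06 e at the transition state of path 2 and C3 with a charge of -0.09 e.

Each path ends in its ring, and the reaction energy in electronic energy between the separate, relaxed molecules of the two sides at ωB97M-V/def2-TZVP//B3LYP-D3(BJ)/def2-SVP in the gas phase on path 1, -95.0 kcal/mol, and that on path 2, -94.8 kcal/mol, are about the same. One comparison remains for the board: the barrier in electronic energy above the separated molecules at B3LYP-D3(BJ)/def2-SVP in the gas phase on path 1, 6.8 kcal/mol, and that on path 2, 6.7 kcal/mol, are about the same.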